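`N#Cc1cccc([C:3]#[N+:6][CH2-:9])c1.CCC[C:2]#[N:8]`

Both reactions start from the same molecule, `N#Cc1cccc([C:3]#[N+:6][CH2-:9])c1`. Its chain of three atoms runs from C3, which carries a benzene ring with a cyano group, through N6, which bears a formal positive charge, to C9, a methylene end with a formal negative charge. Both reactions also bring in a carbon-nitrogen triple bond, C2 and N8, and in both the same two bonds form, C3-C2 and C9-N8, as drawn here for one of the pair: `N#Cc1cccc([C:3]#[N+:6][CH2-:9])c1.CCC[C:2]#[N:8]>>CCC[C:2]1=[N:8][CH2:9][N:6]=[C:3]1c1cccc(C#N)c1`. The product of each reaction holds a five-membered ring with two nitrogen atoms.

Only the group on C2 differs. In `CCC[C:2]#[N:8]` it is a propyl group; in `[N:8]#[C:2]c1cc(F)cc(F)c1` it is a 3,5-difluorophenyl group. The change sits directly on an atom that gains a bond, and one atom away from N8, the other atom of the partner that gains one. How high is the barrier in each case? What does the change do at the two new bonds? And does anything shift at C3, the atom that meets C2?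

In what follows, the setting, unless another is named: electronic energy, ωB97M-V/def2-TZVP//B3LYP-D3(BJ)/def2-SVP, the gas phase, with a barrier measured from the separated molecules. With that convention, going from the 3,5-difluorophenyl member to the propyl member raises the barrier in electronic energy above the separated molecules at ωB97M-V/def2-TZVP//B3LYP-D3(BJ)/def2-SVP in the gas phase by 2.6 kcal/mol, from 6.0 kcal/mol to 8.6 kcal/mol. For comparison, the barrier in electronic energy above the separated molecules at B3LYP-D3(BJ)/def2-SVP in the gas phase for the propyl member, 5.8 kcal/mol, is higher than that for the 3,5-difluorophenyl member, 2.8 kcal/mol.

What do the two transition states look like? Charges are IAO charges and bond orders are Wiberg bond orders in the IAO basis, at B3LYP-D3(BJ)/def2-SVP. The varied group stands on C2. The bond to ask about next is C3-C2. C3-C2 at the transition state of the 3,5-difluorophenyl member, 2.24 Å, is shorter than that bond at the transition state of the propyl member, 2.29 Å. Then comes the bond at the partner's nitrogen, one atom away from the group. C9-N8 at the transition state of the propyl member, 2.30 Å, is shorter than that bond at the transition state of the 3,5-difluorophenyl member, 2.35 Å. How evenly do the two bonds change within each structure? For the two members in turn, C3-C2 and C9-N8 are about equally far along at the transition state of the propyl member, and C3-C2 and C9-N8 are about equally far along at the transition state of the 3,5-difluorophenyl member. Where on the path do these structures lie? The transition state is early in both members. And where does each step end? The reaction energy in electronic energy between the separate, relaxed molecules of the two sides at ωB97M-V/def2-TZVP//B3LYP-D3(BJ)/def2-SVP in the gas phase for the propyl member, -62.5 kcal/mol, is higher than that for the 3,5-difluorophenyl member, -65.5 kcal/mol.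

Charges remain. At two of the reacting carbon atoms, the two members are about the same in the charge on C9 and the charge on C2, all at the transition state. On the partner's nitrogen, the charge on N8 at the transition state of the propyl member, -0.32 e, is more negative than that at the transition state of the 3,5-difluorophenyl member, -0.29 e. At the carbon that carries the benzene ring of the shared molecule, the charge on C3 at the transition state of the 3,5-difluorophenyl member, 0.02 e, is more positive than that at the transition state of the propyl member, -0.03 e. Does the charge on C3 go along with the barrier in this pair?

In this pair the lower barrier in electronic energy above the separated molecules at ωB97M-V/def2-TZVP//B3LYP-D3(BJ)/def2-SVP in the gas phase goes with the more positive charge on C3 at the transition state.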